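`C/[C:6](c1c(F)c(F)c(F)c(F)c1F)=[S+:9]\[O-:8].N#C[C:7]#[C:2]C#N>>C[C@@:6]1(c2c(F)c(F)c(F)c(F)c2F)[S:9][O:8][C:2](C#N)=[C:7]1C#N`

`C/[C:6](c1cccc(C#N)c1)=[S+:9]\[O-:8].N#C[C:7]#[C:2]C#N>>C[C@@:6]1(c2cccc(C#N)c2)[S:9][O:8][C:2](C#N)=[C:7]1C#N`

The two reactions drawn here belong to one class: read from left to right, each is a 1,3-dipolar cycloaddition of a sulfine (a thiocarbonyl oxide) to an alkyne.

The pentafluorophenyl member and the 3-cyanophenyl member share one alkyne, `N#C[C:7]#[C:2]C#N`, a linear molecule whose triple bond C7-C2 has a cyano group on each of its two carbons. They also share the reacting unit of the sulfine: C6 is double-bonded to S9, S9 is bonded to O8, and the drawing places a formal positive charge on S9 and a formal negative charge on O8. C6 also bears a methyl group in each sulfine.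

The bond changes are the same in the two reactions. Two bonds form: C6-C7 joins the sulfine carbon to one alkyne carbon, and O8-C2 joins the sulfine oxygen to the other. No bond breaks as drawn. C6-S9 drops to a single bond, and C7-C2 drops to a double bond.

The one group that differs is the aryl ring, which sits directly on C6, an atom that gains a bond. In the pentafluorophenyl member, this ring has a fluorine atom on each of its five remaining carbons. In the 3-cyanophenyl member, it has a single cyano group, meta to the attachment at C6.

Each product is a five-membered ring of C6, S9, O8, C2 and C7, with no formal charges. C2 and C7 are joined by the ring double bond and each keeps its cyano group. C6 is a stereocentre bearing the methyl group, the aryl ring, S9 and C7.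

The two barriers have the same kind of zero: the separated molecules; both levels use one set of geometries, optimised at B3LYP-D3(BJ)/def2-SVP; the numbers compared are electronic energies in the gas phase; two barriers that lie 1.0 kcal/mol or less apart count as too close to call.

At M06-2X/def2-TZVP the calculation gives 19.1 kcal/mol for the pentafluorophenyl member and 18.0 kcal/mol for the 3-cyanophenyl member; the gap is 1.1 kcal/mol, and the lower barrier is the 3-cyanophenyl member's.

For the pentafluorophenyl member the barrier at ωB97M-V/def2-TZVP is 18.1 kcal/mol, for the 3-cyanophenyl member it is 16.7 kcal/mol; the 3-cyanophenyl member's is the lower by 1.4 kcal/mol.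

With the change of level the pentafluorophenyl member's barrier moves by -1.0 kcal/mol and the 3-cyanophenyl member's by -1.3 kcal/mol; the gap, the 3-cyanophenyl member's barrier less the pentafluorophenyl member's, goes from -1.1 kcal/mol to -1.4 kcal/mol: a move of 0.3 kcal/mol.

Among 566 counted pairs that 461 reactions of the class form, a gap moves by 0.2 kcal/mol in the median where a barrier moves by 0.6 kcal/mol (sizes alone), and by 0.5 kcal/mol or less in eight pairs of ten; of the 259 pairs whose gap is called at M06-2X/def2-TZVP, the order at ωB97M-V/def2-TZVP is the same in 251, the reverse in none and too close to call in 8; this pair is among those counted.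

When a further pair of the class is taken up, carry the gap over from M06-2X/def2-TZVP to ωB97M-V/def2-TZVP unchanged and allow 0.5 kcal/mol, which covers eight cases of ten; a barrier by itself moves by 0.6 kcal/mol in the median, at least twice as far as a gap (0.2 kcal/mol); these numbers leave aside how near either level comes to the truth.

For this pair the gap's move is 0.3 kcal/mol: within the 0.5 kcal/mol that covers eight cases of ten; the 3-cyanophenyl member has the lower barrier at M06-2X/def2-TZVP and at ωB97M-V/def2-TZVP alike: the order holds.

How often such an estimate holds was counted on some computed cases of the class; for further cases it may hold less often.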